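Put yourself where the forecaster stood. It could see the structures, the bonds that change, the level, the medium and what was asked, and it could see no number of the calculation. So look at what it had in front of it: `COC/[CH:9]=[CH:5]/[CH:8]=[CH:6]/C.FC(F)[CH:1]=[O:3]>>COC[C@H:9]1[CH:5]=[CH:8][C@@H:6](C)[C@@H:1](C(F)F)[O:3]1`.

The step drawn here, read from left to right, is a hetero-Diels-Alder reaction of a diene with a heterodienophile.

To put names on the two molecules, partner A is `C/[CH:6]=[CH:8]/[CH:5]=[CH:9]/COC`, which bears C5, C6, C8 and C9, and partner B is `[O:3]=[CH:1]C(F)F`, which bears C1 and O3.

Now read the labels. C6 carries the methyl group, C9 carries the methoxymethyl group, and C1 is the carbonyl carbon, with the difluoromethyl group on it. Two bonds form, C6-C1 and C9-O3, and they close a six-membered ring that holds O3. In the drawn product C8-C5 rises to a double bond, while C6-C8, C5-C9 and C1-O3 each drop to a single bond.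

What can you reason from that alone? The forecaster reasoned that the difluoromethyl group should pull electron density from the carbonyl and lower its empty orbital. It reasoned that the groups on the diene ends would raise the filled orbital, and that electrons should flow from the diene toward the aldehyde. The forecaster expected C1 to be the more electrophilic end of the carbonyl and to pair with C6. It expected the carbon-oxygen bond to trail, since the oxygen is the electron-rich end and C9 carries a weakly withdrawing group. The forecaster pictured a clearly uneven transition state, and it guessed a value for each distance, with the carbon-oxygen one the longer.

And the height of the climb? The fluorinated group should make it easier, while substitution at both diene ends and the bringing together of two molecules should make it harder. The forecaster concluded that these effects should settle on one figure for the free-energy barrier. The forecaster assumed a reaction only mildly exergonic. It reasoned that with one new bond ahead and the other trailing, the transition state should sit midway along the path.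

Now turn to the calculation. How does the path run? The path runs in one stage. The transition state here is endo, and the optimised structure has a single imaginary frequency of 471i cm-1. In that motion, of the stretching of the two forming bonds in the imaginary mode, C6-C1 makes up 71%.

Take the carbon-carbon bond, where the saddle point has C6-C1 at 2.02 Å at the transition state. The forecast of 2.05 Å for C6-C1 proved 0.03 Å too long, which counts as a hit. For comparison, the path ends with C6-C1 at 1.55 Å at the product end of the path.

Next comes the carbon-oxygen bond, where you find C9-O3 at 2.11 Å at the transition state. The forecast of 2.45 Å for C9-O3 proved 0.34 Å too long. The path ends here with C9-O3 at 1.44 Å at the product end of the path.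

Lengths are one scale, and bond orders give you another. For those, the charges are IAO charges and the bond orders are of Wiberg's kind, in the IAO basis, at B3LYP-D3(BJ)/def2-SVP. How far have the two new bonds come? The saddle point has C6-C1 with a bond order of 0.48 at the transition state and C9-O3 with a bond order of 0.29. Inside the diene it has C8-C5 with a bond order of 1.42, C6-C8 with a bond order of 1.36 and C5-C9 with a bond order of 1.46. The carbonyl shows C1-O3 with a bond order of 1.44.

Put those on a percentage scale: C6-C1 stands at 48% of its change in bond order, and C9-O3 stands at 31% of its change in bond order. At the transition state, C9-O3 is less advanced than C6-C1. The two forming bonds have made 39% of their change in bond order on average at the transition state. The blind forecast that the transition state would be central does not hold: the saddle point is early.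

That leaves the energies, and you need their convention first: unless the sentence names something else, read every energy as free energy (harmonic, 1 M) at ωB97M-V/def2-TZVP on geometries from B3LYP-D3(BJ)/def2-SVP in the gas phase and every barrier as measured from the separated molecules. Over the whole step the calculation reports a -15.7 kcal/mol reaction energy between the separate, relaxed molecules of the two sides, in free energy (harmonic, 1 M) at ωB97M-V/def2-TZVP//B3LYP-D3(BJ)/def2-SVP in the gas phase.

What does it cost to reach the saddle point? Split the electronic climb into its parts. The electronic distortion energy of partner A at B3LYP-D3(BJ)/def2-SVP in the gas phase, 25.3 kcal/mol, is larger than that of partner B, 16.9 kcal/mol. The 25.3 kcal/mol of electronic energy to distort partner A, the 16.9 kcal/mol of electronic energy to distort partner B and the electronic interaction energy of -34.6 kcal/mol between them add up to the barrier of 7.6 kcal/mol in electronic energy above the separated molecules at B3LYP-D3(BJ)/def2-SVP in the gas phase.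

Back in free energy, the calculation arrives at a barrier of 31.1 kcal/mol above the separated molecules, in free energy (harmonic, 1 M) at ωB97M-V/def2-TZVP//B3LYP-D3(BJ)/def2-SVP in the gas phase. The blind forecast of 30.0 kcal/mol for the barrier in free energy (harmonic, 1 M) above the separated molecules at ωB97M-V/def2-TZVP//B3LYP-D3(BJ)/def2-SVP in the gas phase proved 1.1 kcal/mol too low, which counts as a hit.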